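Start with what hangs on the reacting atoms. The azide `N#CC[N:5]=[N+:3]=[N-:6]` carries a cyanomethyl group on N5; N3 is the central nitrogen, drawn with the positive charge, and N6 is the terminal one, drawn with the negative charge. The alkyne `COC(=O)[C:9]#[C:7]C(F)(F)F` has two different ends: C9 bears the methyl ester group and C7 bears the trifluoromethyl group. The product `COC(=O)[c:9]1[n:5](CC#N)[n:3][n:6][c:7]1C(F)(F)F` is a triazole, a five-membered ring.

Reading the labels across the arrow, N5-C9 forms and N6-C7 forms. This places the cyanomethyl-bearing nitrogen beside the ester carbon, and the terminal nitrogen beside the trifluoromethyl carbon. The triple bond C9-C7 ends up as a ring bond of the triazole, and N3 stays between N5 and N6 throughout.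

That leaves several things open which the drawings cannot tell. How long are the two new bonds where the changes start? Where along the way does the transition state sit, and how high is it? Do the two new bonds change side by side, or does one end of the alkyne get bonded while the other waits? Is there any stop along the way?

Two conventions are needed to read what comes next: bond orders are Wiberg bond orders in the IAO basis, and barriers are counted from the complex of the two partners; unless something else is named they are given in electronic energy, in the gas phase, at B3LYP-D3(BJ)/def2-SVP.

Look at the two nitrogen-carbon gaps at the reactant end of the path. 2% into the stretch of the path in which the bonds change, the electronic energy at B3LYP-D3(BJ)/def2-SVP in the gas phase stands at 11.3 kcal/mol above the complex of the two partners; N5-C9 is 2.49 Å long (bond order 0.07), N6-C7 is 2.49 Å long (0.08).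

The next thing to find is the top of the hill. According to the calculation, the transition state lies at 32% of the stretch of the path in which the bonds change. 32% into the stretch of the path in which the bonds change, the electronic energy at B3LYP-D3(BJ)/def2-SVP in the gas phase stands at 17.3 kcal/mol above the complex of the two partners; N5-C9 is 2.19 Å long (bond order 0.27), N6-C7 is 2.13 Å long (0.31). As a verdict on its position, judged by how far the bond changes have come, the transition state is early. As for the two ends of the alkyne, at the transition state, N6-C7 and N5-C9 are about equally far along.

The height of that point is what a chemist wants to know. The path's own geometry level yields a 17.3 kcal/mol barrier in electronic energy above the complex of the two partners at B3LYP-D3(BJ)/def2-SVP in the gas phase. A single-point energy on the same geometries comes out as a 20.2 kcal/mol barrier in electronic energy above the complex of the two partners at ωB97M-V/def2-TZVP//B3LYP-D3(BJ)/def2-SVP in the gas phase.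

Beyond the top, the question is where each new bond reaches its midpoint. In the computed path, N5-C9 is half changed at 58% of the stretch of the path in which the bonds change, and N6-C7 is half changed at 56% of that stretch. On the question of a stop along the way, the path has a single stage.

What remains is to look at the ring at the product end, again at the two nitrogen-carbon bonds and at the energy. 96% into the stretch of the path in which the bonds change, the electronic energy at B3LYP-D3(BJ)/def2-SVP in the gas phase stands at 44.8 kcal/mol below the complex of the two partners; N5-C9 is 1.45 Å long (bond order 1.16), N6-C7 is 1.42 Å long (1.23).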